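Let us begin with the ring of atoms in which the bonds change, and to see it we put the whole reaction on the board: `C[CH:5]=[N+:8]=[N-:1].CCOC(=O)[CH:9]=[C:7](C)C>>CCOC(=O)[C@H:9]1[C@H:5](C)[N:8]=[N:1][C:7]1(C)C`. C5 carries a methyl group and is bonded to N8, and N8 is bonded to the terminal N1. In the alkene `CCOC(=O)[CH:9]=[C:7](C)C`, C9 carries the ester group, C7 carries two methyl groups, and a double bond joins them. At the saddle point the reacting atoms form a ring of five atoms: C5, N8, N1, C7 and C9. The carbonyl group on C9 is s-cis there, with its oxygen on the same side of its bond to C9 as the double bond C9-C7.

As drawn, from left to right, this step is a 1,3-dipolar cycloaddition of a diazo compound to an alkene.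

Reading the drawing, two bonds form, C5-C9 and N1-C7. C9-C7 drops to a single bond, and C5-N8 drops to a single bond too. How high is the climb to this saddle point? How far does that number differ from one level to another? And where does the product side lie against the starting molecules?

We optimise the saddle point and the minima on both sides at B3LYP-D3(BJ)/def2-SVP, and each other level is a single point on those geometries. The setting, unless another is named: electronic energy, B3LYP-D3(BJ)/def2-SVP, the gas phase, with a barrier measured from the separated molecules. For the climb to our saddle point, the calculation gives a barrier of 8.9 kcal/mol at B3LYP-D3(BJ)/def2-SVP in the gas phase, in electronic energy, above the separated molecules.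

Now we go through the single points, one name after another. The first of them brings a barrier of 12.0 kcal/mol at B3LYP-D3(BJ)/def2-TZVP//B3LYP-D3(BJ)/def2-SVP in the gas phase, in electronic energy, above the separated molecules. Beside it we write a barrier of 10.7 kcal/mol at PBE0-D3(BJ)/def2-TZVP//B3LYP-D3(BJ)/def2-SVP in the gas phase, in electronic energy, above the separated molecules. The next line on the board holds a barrier of 15.2 kcal/mol at ωB97X-D/def2-TZVP//B3LYP-D3(BJ)/def2-SVP in the gas phase, in electronic energy, above the separated molecules. Two entries remain, and they share one name. One of them is a barrier of 10.2 kcal/mol at M06-2X/6-31G(d)//B3LYP-D3(BJ)/def2-SVP in the gas phase, in electronic energy, above the separated molecules. The other is a barrier of 11.2 kcal/mol at M06-2X/6-311+G(d,p)//B3LYP-D3(BJ)/def2-SVP in the gas phase, in electronic energy, above the separated molecules.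

Now we turn to the other end of the path, the product `CCOC(=O)[C@H]1[C@H](C)N=NC1(C)C`. For the step as a whole we start with a reaction energy of -34.5 kcal/mol at B3LYP-D3(BJ)/def2-SVP in the gas phase, in electronic energy, between the separate, relaxed molecules of the two sides. The single points, in the order we just used, begin with a reaction energy of -30.1 kcal/mol at B3LYP-D3(BJ)/def2-TZVP//B3LYP-D3(BJ)/def2-SVP in the gas phase, in electronic energy, between the separate, relaxed molecules of the two sides. Then we write a reaction energy of -39.7 kcal/mol at PBE0-D3(BJ)/def2-TZVP//B3LYP-D3(BJ)/def2-SVP in the gas phase, in electronic energy, between the separate, relaxed molecules of the two sides, and beside it a reaction energy of -38.6 kcal/mol at ωB97X-D/def2-TZVP//B3LYP-D3(BJ)/def2-SVP in the gas phase, in electronic energy, between the separate, relaxed molecules of the two sides. The last pair on the board is a reaction energy of -44.1 kcal/mol at M06-2X/6-31G(d)//B3LYP-D3(BJ)/def2-SVP in the gas phase, in electronic energy, between the separate, relaxed molecules of the two sides, and a reaction energy of -41.4 kcal/mol at M06-2X/6-311+G(d,p)//B3LYP-D3(BJ)/def2-SVP in the gas phase, in electronic energy, between the separate, relaxed molecules of the two sides.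

Back to the barrier, where we now set each single point beside the entry we started from. Taking the names in the order we used, from B3LYP-D3(BJ)/def2-SVP to B3LYP-D3(BJ)/def2-TZVP//B3LYP-D3(BJ)/def2-SVP the barrier, counted from the separated molecules, rises by 3.1 kcal/mol; both barriers are in electronic energy in the gas phase. Next, from B3LYP-D3(BJ)/def2-SVP to PBE0-D3(BJ)/def2-TZVP//B3LYP-D3(BJ)/def2-SVP the barrier, counted from the separated molecules, rises by 1.8 kcal/mol; both barriers are in electronic energy in the gas phase. On the following line, from B3LYP-D3(BJ)/def2-SVP to ωB97X-D/def2-TZVP//B3LYP-D3(BJ)/def2-SVP the barrier, counted from the separated molecules, rises by 6.3 kcal/mol; both barriers are in electronic energy in the gas phase. Then, from B3LYP-D3(BJ)/def2-SVP to M06-2X/6-31G(d)//B3LYP-D3(BJ)/def2-SVP the barrier, counted from the separated molecules, rises by 1.3 kcal/mol; both barriers are in electronic energy in the gas phase. Finally, from B3LYP-D3(BJ)/def2-SVP to M06-2X/6-311+G(d,p)//B3LYP-D3(BJ)/def2-SVP the barrier, counted from the separated molecules, rises by 2.3 kcal/mol; both barriers are in electronic energy in the gas phase.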